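Question: what is the barrier of the step `CC(C)C1([S@@H+:2][SiH2-:8])CC1>>CC(C)C1([S:2][SiH3:8])CC1`, and which different numbers can be quoted for that one saddle point?

The bond Si8-H2 has to form and the bond S2-H2 has to break. As drawn, from left to right, this step is a shift of a hydrogen from sulfur to silicon in the Lewis adduct of a silylene with a single thiol molecule, the second half of the insertion into the S-H bond, computed in the gas phase. S2 and Si8 are bonded on both sides of the arrow, so H2 moves between two neighbouring atoms. In the reactant H2 stands on S2, which carries a formal positive charge, and Si8 has two hydrogens and a formal negative charge. In the product the former H2 stands on Si8, which then has three hydrogens, and neither S2 nor Si8 carries a formal charge. The ring carbon on S2 and its isopropyl group are drawn alike on both sides.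

Three things are open. How high is the saddle point between these two structures? How does the number move from one kind of energy to the next? And what does a change of method do to it?

Here the level is ωB97M-V/def2-TZVP//B3LYP-D3(BJ)/def2-SVP in the gas phase, energies are told in electronic energy and a barrier is measured from the reactant at its lowest located minimum, save where something else is named. On this footing the hydrogen shift has a barrier that comes to 20.4 kcal/mol in electronic energy above the reactant at its lowest located minimum at ωB97M-V/def2-TZVP//B3LYP-D3(BJ)/def2-SVP in the gas phase.

Now the kinds of energy, in turn. With zero-point energy included, the step shows a barrier that comes to 18.5 kcal/mol in electronic energy with zero-point energy above the reactant at its lowest located minimum at ωB97M-V/def2-TZVP//B3LYP-D3(BJ)/def2-SVP in the gas phase. The same move on the geometry's method is this: going from electronic energy to electronic energy with zero-point energy at B3LYP-D3(BJ)/def2-SVP in the gas phase lowers the barrier, counted from the reactant at its lowest located minimum, by 1.9 kcal/mol. Enthalpy is the next kind, and the step has a barrier that comes to 18.1 kcal/mol in enthalpy above the reactant at its lowest located minimum at ωB97M-V/def2-TZVP//B3LYP-D3(BJ)/def2-SVP in the gas phase. For the same move, going from electronic energy to enthalpy at B3LYP-D3(BJ)/def2-SVP in the gas phase lowers the barrier, counted from the reactant at its lowest located minimum, by 2.3 kcal/mol.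

Free energy follows, and the harmonic treatment gives a barrier that comes to 19.7 kcal/mol in free energy (harmonic, 1 atm) above the reactant at its lowest located minimum at ωB97M-V/def2-TZVP//B3LYP-D3(BJ)/def2-SVP in the gas phase. Here going from electronic energy to free energy (harmonic, 1 atm) at B3LYP-D3(BJ)/def2-SVP in the gas phase moves the barrier, counted from the reactant at its lowest located minimum, by 0.7 kcal/mol: the two values count as about the same. With the low modes treated after Grimme, the step has a barrier that comes to 19.0 kcal/mol in free energy (low modes after Grimme, 1 atm) above the reactant at its lowest located minimum at ωB97M-V/def2-TZVP//B3LYP-D3(BJ)/def2-SVP in the gas phase. In that treatment going from electronic energy to free energy (low modes after Grimme, 1 atm) at B3LYP-D3(BJ)/def2-SVP in the gas phase lowers the barrier, counted from the reactant at its lowest located minimum, by 1.4 kcal/mol.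

The standard state of a free energy for dissolved species is the fixed concentration at which each species is taken, in place of a fixed gas pressure. On that scale the harmonic treatment gives a barrier that comes to 19.7 kcal/mol in free energy (harmonic, 1 M) above the reactant at its lowest located minimum at ωB97M-V/def2-TZVP//B3LYP-D3(BJ)/def2-SVP in the gas phase. The treatment after Grimme gives a barrier that comes to 19.0 kcal/mol in free energy (low modes after Grimme, 1 M) above the reactant at its lowest located minimum at ωB97M-V/def2-TZVP//B3LYP-D3(BJ)/def2-SVP in the gas phase.

What happens when the method changes? Level after level on the same structures (the saddle point and the minima on both sides, from B3LYP-D3(BJ)/def2-SVP), the barrier in electronic energy above the reactant at its lowest located minimum in the gas phase reads 15.8 kcal/mol at B3LYP-D3(BJ)/def2-SVP, 17.2 kcal/mol at B3LYP-D3(BJ)/def2-TZVP, 18.4 kcal/mol at M06-2X/6-311+G(d,p), 17.8 kcal/mol at ωB97X-D/6-311+G(d,p) and 20.4 kcal/mol at ωB97M-V/def2-TZVP. The first comparison keeps the functional: with B3LYP-D3(BJ)/def2-SVP as the reference, B3LYP-D3(BJ)/def2-TZVP//B3LYP-D3(BJ)/def2-SVP gives a barrier, counted from the reactant at its lowest located minimum, that is 1.4 kcal/mol higher, in electronic energy in the gas phase. Two other functionals come next. With B3LYP-D3(BJ)/def2-SVP as the reference, M06-2X/6-311+G(d,p)//B3LYP-D3(BJ)/def2-SVP gives a barrier, counted from the reactant at its lowest located minimum, that is 2.6 kcal/mol higher, in electronic energy in the gas phase. With B3LYP-D3(BJ)/def2-SVP as the reference, ωB97X-D/6-311+G(d,p)//B3LYP-D3(BJ)/def2-SVP gives a barrier, counted from the reactant at its lowest located minimum, that is 2.0 kcal/mol higher, in electronic energy in the gas phase.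

Where does the step lead? The shift has a reaction energy of -45.5 kcal/mol in electronic energy between the minima at the two ends of the path at B3LYP-D3(BJ)/def2-SVP in the gas phase. It also has a reaction energy of -46.8 kcal/mol in electronic energy between the minima at the two ends of the path at ωB97M-V/def2-TZVP//B3LYP-D3(BJ)/def2-SVP in the gas phase.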